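How high is the barrier for the addition of the trifluoromethyl radical to the substrate in `c1(cc([nH]c2c1cccc2[N+]([O-])=O)=O)O[c:1]1cc(c[cH:2][cH:9]1)C.[C:6](F)(F)F>>c1(cc([nH]c2c([N+]([O-])=O)cccc21)=O)O[C:1]1[C@H:9]([CH:2]C=C(C)C=1)[C:6](F)(F)F`, and how long is the forming bond C9-C6 at the saddle point?

The forecaster reasoned that an electrophilic trifluoromethyl radical would add to an aromatic carbon of the electron-rich aryloxy ring. It reasoned that C9 would be a favourable site, ortho to the ring oxygen on C1 and para to the methyl group. The forecaster expected the spin on the ring to spread onto C1, C2 and the methyl-bearing carbon, so that both the oxygen lone pair and the methyl group could stabilise it. It argued that the polar match should help too, with the electron-poor radical drawing density from the ring at the transition state. The forecaster expected the oxygen to activate the ring only modestly because its lone pairs would be shared with the nitroquinolinone unit. It judged that the strong new carbon-carbon bond should make the step clearly exothermic, so the transition state should be early. The forecaster expected the entropy lost when two species combine into one to supply the greater part of the free energy barrier. An early transition state should keep the forming C9-C6 bond well beyond a normal single bond, with C9 only slightly pyramidalised.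

As drawn, the step is an attack of a small carbon radical at a ring carbon of a six-membered aromatic ring.

As drawn, C9 takes on the trifluoromethyl group and keeps its hydrogen, and C9-C6 is the one new bond. In the drawn product, C2-C9 and C9-C1 each drop to a single bond.

For the energies, barriers count from the separated molecules, in gas-phase free energy (low modes treated after Grimme, 298 K, 1 atm). The energies and structures were taken from OrbMol v2 (a neural network potential).

The step comes with a -10.7 kcal/mol reaction energy between the separated, relaxed molecules of the two sides. The addition has to clear a barrier of 14.6 kcal/mol. The blind forecast of 11.0 kcal/mol for the barrier proved 3.6 kcal/mol too low. The barrier comes from one initial conformer.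

The ring bonds at C9 enter with C2-C9 at 1.39 Å at the path's reactant end and C9-C1 measuring 1.38 Å at the reactant end of the path. Beside these stand C2-C9 measuring 1.41 Å at the transition state and C9-C1 measuring 1.41 Å at the saddle. The third picture has C2-C9 at 1.50 Å at the end of the path and C9-C1 measuring 1.50 Å at the path's end.

The new bond comes out with C9-C6 measuring 1.53 Å at the path's end and C9-C6 measuring 2.20 Å in the transition state. The guess of 2.32 Å for C9-C6 lay 0.12 Å too long. The potential was fitted to ωB97M-V/def2-TZVPD. A correction fitted to DFT on like steps raised the energy of the separated reactants by four tenths of a kcal/mol.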